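What happens in the step `C=[CH:4][C:7](=O)C/[CH:5]=[CH:2]\N>>C=[CH:4][C@@H:2](N)[C@H:5]1C[C:7]1=O`, and what does its barrier come to? The bonds change in a ring of four reacting atoms at the saddle point: C7, C4, C2 and C5. What changes in this step is this: two carbon-carbon bonds form, a carbon-carbon bond breaks and a carbon-carbon double bond becomes a single bond; the class of this step holds steps that start from one molecule, taken from a public data set and computed anew, that share one pattern of such changes with it. For the class it counts which bonds change and which of them share an atom, nothing else in the molecule; no member has more than 10 non-hydrogen atoms. The reactant is an open chain of six carbon atoms. At one end stands a vinyl group, whose inner carbon C4 bears one hydrogen and is attached to the carbonyl carbon C7. C7 bears the ketone oxygen. A methylene group links C7 to C5, and C5 is double-bonded to C2. C5 bears one hydrogen; C2 bears one hydrogen and the amino group. In this step C7-C4 breaks, C2-C4 forms as a new bond, C7-C5 forms as a new bond, and C2-C5 drops to a single bond. The product holds a new three-membered ring of C5, C7 and the methylene carbon, a cyclopropanone with its carbonyl group at C7. C2 is now a saturated carbon bearing the amino group, one hydrogen, C5 and the vinyl group through C4, and both C2 and C5 are stereocentres as drawn. In this class one molecule passes through the saddle point; level, geometries and harmonic frequencies: B3LYP-D3(BJ)/def2-SVP, gas phase; both barriers count from the minimum at the reactant end of the path. At absolute zero the vibrations still hold energy, the zero-point energy; its change up to the saddle point corrects the electronic barrier. This step's barrier: 83.2 kcal/mol in electronic energy, 81.0 kcal/mol with zero-point energy; the correction is -2.2 kcal/mol. Among 257 steps of this class the correction runs from -3.1 kcal/mol to -1.3 kcal/mol in four cases of five, with -2.0 kcal/mol as its median; the step told here lies inside that range. A margin of 1.1 kcal/mol around the electronic barrier less 2.0 kcal/mol took in at least four in five of these steps: keep it for a further step. On this step the rule predicts 81.2 kcal/mol, the calculation finds 81.0 kcal/mol, 0.2 kcal/mol away, inside the margin.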